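`CO[C:8]([CH:6]=[CH2:7])=[CH2:4].C1CC[C:9](=[S:2])C1>>CO[C:8]1=[CH:6][CH2:7][S:2][C:9]2(CCCC2)[CH2:4]1`

`O=C[C:8]([CH:6]=[CH2:7])=[CH2:4].C1CC[C:9](=[S:2])C1>>O=C[C:8]1=[CH:6][CH2:7][S:2][C:9]2(CCCC2)[CH2:4]1`

As drawn, from left to right, either reaction is a hetero-Diels-Alder reaction of a diene with a thiocarbonyl compound.

One group on C8 is the single change between the two structures: the methoxy member bears a methoxy group there, joined through its oxygen, and the formyl member bears a formyl group, joined through its carbon. All else in the drawings is common to both. Each diene is a chain of four carbons running C4, C8, C6, C7, with its double bonds at C4-C8 and C6-C7. The partner in both is cyclopentanethione, a five-membered carbon ring with a thiocarbonyl group. Its thiocarbonyl carbon is C9 and its sulfur is S2. C4-C9 forms, C7-S2 forms, and no bond breaks outright. C4-C8 drops to a single bond, C6-C7 drops to a single bond, C9-S2 drops to a single bond, and C8-C6 rises to a double bond. C8 is an inner carbon of the diene and gains no bond to the partner; the changed group therefore stands next to C4, an end carbon that gains one. Each product holds a new six-membered ring with one sulfur atom. That ring runs C4, C8, C6, C7, S2, C9 and shares C9 with the cyclopentane ring as a spiro centre. The group stays on C8, now a carbon of the ring double bond to C6.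

The numbers compared are barriers at B3LYP-D3(BJ)/def2-SVP in the gas phase; for either member a barrier is the height above the separated molecules; both kinds of energy are computed on one set of geometries, optimised at B3LYP-D3(BJ)/def2-SVP, with the harmonic frequencies from there; at 1.0 kcal/mol or less a gap counts as too close to call; zero-point-corrected means that the zero-point energy of the harmonic vibrations is added to the electronic energy. In electronic energy one finds a barrier of 10.4 kcal/mol for the methoxy member and of 7.2 kcal/mol for the formyl member; between the two lies a gap of 3.2 kcal/mol, the formyl member being the lower. For the methoxy member the barrier in the zero-point-corrected energy is 11.9 kcal/mol, for the formyl member it is 8.7 kcal/mol; the gap is 3.2 kcal/mol, and the lower barrier is the formyl member's. The change from electronic energy to the zero-point-corrected energy moves the methoxy member's barrier by +1.5 kcal/mol and the formyl member's by +1.5 kcal/mol; the gap, the formyl member's barrier less the methoxy member's, stays at -3.2 kcal/mol: unchanged to the tenth. For the 80 pairs counted in this class, which 107 reactions make up, a gap moves by 0.1 kcal/mol in the median where a barrier moves by 1.3 kcal/mol (sizes alone), and by 0.3 kcal/mol or less in eight pairs of ten; 57 of the pairs have a gap that is called in electronic energy: in the zero-point-corrected energy the order is kept in 57 of these, turned round in none and too close to call in none; this pair is among those counted. With a further pair of the class in view, carry the gap over from electronic energy to the zero-point-corrected energy unchanged and allow 0.3 kcal/mol, which covers eight cases of ten; a single barrier is another matter: its median move, 1.3 kcal/mol, is at least twice the gap's, 0.1 kcal/mol; these numbers are on the change of the kind of energy alone, not on how true the harmonic treatment is. Worked on this pair: a move of 0.0 kcal/mol, within the allowance of 0.3 kcal/mol; the pair's order holds: the formyl member has the lower barrier in electronic energy and in the zero-point-corrected energy.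

How often such an estimate holds was counted on some computed cases of the class; for further cases it may hold less often.

On the same geometries the more reliable ωB97M-V/def2-TZVP gives electronic barriers of 17.4 kcal/mol for the methoxy member and 14.0 kcal/mol for the formyl member.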